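What sits on or next to the reacting atoms? The step as drawn is `c1c(OC[CH2:7]n2cncc2)c2ccccc2oc1=O.C1(=O)[N:4](C(=O)c2ccccc21)[O:3]>>c1ccc2c(c1)oc(=O)cc2OC[CH:7]n1ccnc1.[N:4]1(C(c2ccccc2C1=O)=O)[OH:3]`. C7 bears H7, a second hydrogen, a ring nitrogen of the imidazole and a methylene carbon that carries the ether oxygen. O3 is the radical oxygen on N4, and N4 lies between the two carbonyl groups of the imide. Which bonds have to change? H7-O3 forms and C7-H7 breaks.

In kind, the step is a hydrogen atom transfer to the phthalimide N-oxyl radical.

What would one expect from this alone? The forecaster saw the drawings, the bonds that change, the method and the questions, but no number. The forecaster reasoned that the imidazole nitrogen could offer a radical at C7 some lone-pair density. It judged that help to be moderate, since this lone pair would be largely committed to the ring's sextet. The forecaster reasoned that the new oxygen-hydrogen bond would be relatively weak. It expected the carbon-hydrogen bond to be a little stronger. A slightly endergonic step would follow, and that should give a somewhat late transition state. The forecaster concluded that C7-H7 would stand a little further beyond its normal length than H7-O3 would. The forecaster assumed an electronic barrier suited to a mildly uphill transfer. It reasoned that lost zero-point energy in the stretching mode would take some of that away. It reasoned that the tightening of the two partners would add part of it back.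

Against what should the stretched bonds be measured? The optimised structures have C7-H7 at 1.09 Å in the path's first minimum and H7-O3 at 0.97 Å at the product end of the path. Next comes H7-O3 at 1.20 Å and C7-H7 at 1.35 Å in the transition state. The guess of 1.30 Å for C7-H7 lay 0.05 Å too short. On the oxygen side, the guess of 1.21 Å for H7-O3 lay 0.01 Å too long. And what of the bond behind the radical oxygen? The computation shows N4-O3 at 1.25 Å at the start of the path, N4-O3 at 1.32 Å in the transition state and N4-O3 at 1.36 Å at the path's end.

Energies come next, and their terms need fixing: barriers count from the complex of both partners, in gas-phase free energy (298 K and 1 atm, low modes after Grimme). Energies and geometries were produced by OrbMol v2, which is a neural network potential. The potential mimics ωB97M-V/def2-TZVPD. The electronic energies were corrected by a small network trained on like steps at the potential's target DFT level. How high is the step? It has a barrier of 25.2 kcal/mol. The blind forecast of 13.0 kcal/mol for the barrier came out 12.2 kcal/mol too low. Where do the products lie? Here the computation yields a reaction energy that comes to 11.9 kcal/mol between the minima at either end, the products lying together as one complex. The start is one located arrangement of the partners, in one conformer, which need not be the lowest. Thermal terms come from the uncorrected potential.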